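You have two molecules on the board, so begin with what the drawing tells you. Take `CC[C:3]#[N+:5][N-:9]C`. Three atoms in a row do the reacting here: C3 carries an ethyl group, N5 in the middle carries no group and has the formal plus charge, and N9 carries a methyl group and has the formal minus charge. Now take `FC(F)(F)[C:6]#[CH:7]`. Its triple bond joins C6, which carries the trifluoromethyl group, to C7, which carries a single hydrogen. Notice that the two ends differ in each molecule: an ethyl group faces a methyl group along the chain, and a trifluoromethyl group faces a hydrogen across the triple bond.

What can these two do with each other? The ends of the chain, C3 and N9, each bond to one carbon of the triple bond, and a ring of five atoms closes. That makes two new bonds, but which carbon goes to which end? There is your fork, and the calculation follows both ways through it.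

On the substituted carbon at nitrogen path, `CC[C:3]#[N+:5][N-:9]C.FC(F)(F)[C:6]#[CH:7]>>CC[c:3]1[n:5][n:9](C)[c:6](C(F)(F)F)[cH:7]1`, C3-C7 forms and N9-C6 forms. Read the product off the drawing: in `CC[c:3]1[cH:7][c:6](C(F)(F)F)[n:9](C)[n:5]1`, C6 with its trifluoromethyl group is bonded to N9 with its methyl group, and C7 with its hydrogen is bonded to C3. On the substituted carbon at carbon path, `CC[C:3]#[N+:5][N-:9]C.FC(F)(F)[C:6]#[CH:7]>>CC[c:3]1[n:5][n:9](C)[cH:7][c:6]1C(F)(F)F`, the pairing is crossed: C3-C6 forms and N9-C7 forms. In `CC[c:3]1[n:5][n:9](C)[cH:7][c:6]1C(F)(F)F`, C6 with its trifluoromethyl group is bonded to C3 with its ethyl group, and C7 with its hydrogen is bonded to N9.

Keep three questions apart. How far have the new bonds come at each transition state? How high is each barrier? And what sets the two transition states apart?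

Start with the bonds, and fix the yardstick: by bond order is meant the Wiberg bond order in the IAO basis, at B3LYP-D3(BJ)/def2-SVP. Walk along the substituted carbon at nitrogen path to its transition state. How far has each new bond moved? C3-C7 has made 14% of its change in bond order at the transition state of the substituted carbon at nitrogen path, and N9-C6 has made 12% of its change in bond order. For the pair, on average the two forming bonds stand at 13% of their change in bond order. Turn now to the substituted carbon at carbon path and ask the same thing. C3-C6 has made 13% of its change in bond order at the transition state of the substituted carbon at carbon path, and N9-C7 has made 13% of its change in bond order. For this pair, on average the two forming bonds stand at 13% of their change in bond order.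

How high, then, is each barrier? Fix the terms for that: the level is ωB97M-V/def2-TZVP//B3LYP-D3(BJ)/def2-SVP in the gas phase and the energies are given in electronic energy, unless something else is named; a barrier is counted from the separated molecules. You can now put the two transition states on one scale: going from the substituted carbon at carbon path to the substituted carbon at nitrogen path raises the barrier in electronic energy above the separated molecules at ωB97M-V/def2-TZVP//B3LYP-D3(BJ)/def2-SVP in the gas phase by 1.8 kcal/mol, from 0.2 kcal/mol to 2.0 kcal/mol. What does that gap say about the fork? The substituted carbon at carbon path is favoured over the substituted carbon at nitrogen path, of the paths computed.

Now compare the two transition states, one question at a time. Where do they stand on the way to the ring? The transition state is early in both paths. How do the forming bonds compare across the two paths? The mean share of their change in bond order that the two forming bonds have made at the transition state of the substituted carbon at carbon path, 13%, and that at the transition state of the substituted carbon at nitrogen path, 13%, are about the same. And how evenly does each path form its pair of bonds? The synchronicity at the transition state of the substituted carbon at carbon path, 0.99, is larger than that at the transition state of the substituted carbon at nitrogen path, 0.93. Look inside each path as well: at the transition state of the substituted carbon at carbon path, N9-C7 and C3-C6 are about equally far along. On the other path, C3-C7 and N9-C6 are about equally far along at the transition state of the substituted carbon at nitrogen path.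

And the two products? The calculation finds that the reaction energy in electronic energy between the separate, relaxed molecules of the two sides at ωB97M-V/def2-TZVP//B3LYP-D3(BJ)/def2-SVP in the gas phase on the substituted carbon at carbon path, -122.5 kcal/mol, is lower than that on the substituted carbon at nitrogen path, -119.1 kcal/mol. Last, set beside the gap you have seen the comparison at the level of the geometries: the barrier in electronic energy above the separated molecules at B3LYP-D3(BJ)/def2-SVP in the gas phase on the substituted carbon at carbon path, -3.1 kcal/mol, is lower than that on the substituted carbon at nitrogen path, -1.6 kcal/mol.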